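Student: How does the ring closure of `C=C/C=C/COC/C=C/C(F)(F)F` to `FC(F)(F)[C@H]1CC=C[C@H]2COC[C@@H]21` run, and where along the way does the energy peak?

Tutor: Let us begin with what the drawing shows. With labels the reaction is `FC(F)(F)/[CH:8]=[CH:9]/COC/[CH:2]=[CH:7]/[CH:5]=[CH2:3]>>FC(F)(F)[C@H:8]1[CH2:3][CH:5]=[CH:7][C@H:2]2COC[C@@H:9]21`. At one end of the chain stands a butadiene unit, C2, C7, C5 and C3, with C3 as the free methylene end. At the other end stands the double bond between C8 and C9, and C8 carries the trifluoromethyl group. C2 and C9 are each bonded to a methylene group, and these two methylene groups are joined through the ether oxygen. Two new bonds are needed: C3-C8 forms and C2-C9 forms. Inside the diene, C5-C7 rises to a double bond. C3-C5 drops to a single bond, C7-C2 drops to a single bond, and C8-C9 drops to a single bond. The product as drawn has a six-membered carbon ring fused to a five-membered ring that holds the oxygen. The path treated here is the one of trans shape.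

Now to what somebody who saw only these structures would say. The forecaster reasoned that both new bonds would close over one saddle, and it expected no intermediate on the way. The forecaster argued that the chain through the oxygen keeps C2 and C9 near each other, so that this pair should bond first. It thought that the trifluoromethyl group would polarize the double bond and make C9 the better acceptor, while C8 was expected to complete its bond to C3 afterwards. The forecaster pictured a transition state midway in bond formation. For the height of the barrier, the forecaster assumed an activated double bond, and it expected the trans closure to add some cost.

Before any number, two conventions. First, what follows is electronic energy at B3LYP-D3(BJ)/def2-SVP in the gas phase wherever nothing else is named, with each barrier counted from the minimum at the reactant end of the path. Second, by bond order is meant the Wiberg bond order in the IAO basis.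

We now walk along the path from the reactant end, watching the two gaps that have to close. At a point on the climb, at 26% of the stretch of the path in which the bonds change the electronic energy at B3LYP-D3(BJ)/def2-SVP in the gas phase is 14.0 kcal/mol above the minimum at the reactant end of the path, with C3-C8 at 2.60 Å (bond order 0.13), C2-C9 at 2.38 Å (0.15).

What comes next is the top of the profile. The calculation places it with a barrier in electronic energy above the minimum at the reactant end of the path at B3LYP-D3(BJ)/def2-SVP in the gas phase that comes to 16.9 kcal/mol. A second level on the same geometry yields a barrier in electronic energy above the minimum at the reactant end of the path at ωB97M-V/def2-TZVP//B3LYP-D3(BJ)/def2-SVP in the gas phase that comes to 20.9 kcal/mol. On the height, the blind forecast of 22.0 kcal/mol for the barrier in electronic energy above the minimum at the reactant end of the path at B3LYP-D3(BJ)/def2-SVP in the gas phase came out 5.1 kcal/mol too high. As to the location of the top, the transition state comes at 45% of the stretch of the path in which the bonds change. The blind forecast that the transition state would be central does not hold: judged by how far the bond changes have come, the transition state is early.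

Do the two new bonds change one after the other? Look at where each reaches its midpoint: C3-C8 is half changed at 57% of the stretch of the path in which the bonds change, and C2-C9 is half changed at 55% of that stretch. Concerning the sequence, the blind forecast that C2-C9 would change before C3-C8 along the path stays open: the calculation does not settle it.

Beyond the top, keep your eye on the same two distances as the rings settle. Near the product end, at 98% of the stretch of the path in which the bonds change the electronic energy at B3LYP-D3(BJ)/def2-SVP in the gas phase is 22.9 kcal/mol below the minimum at the reactant end of the path, with C3-C8 at 1.72 Å (bond order 0.92), C2-C9 at 1.60 Å (0.93).

That leaves the number of stages between the two ends. The blind forecast that the path would run in one stage holds: the path has a single stage.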